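What is the barrier of the step `[O:7]=[CH2:8].C=[C:2](C)[O:4]N(C)C>>C=[C:2](C)[O:7][CH2:8][O:4]N(C)C` at two levels of theory, where does the difference between them stand within the step's class, and what allowance does that give a next step of the class? In `C=[C:2](C)[O:4]N(C)C`, C2 carries a methylene end by its double bond, a methyl group and O4, and O4 is singly bonded to the nitrogen of a dimethylamino group. In formaldehyde, `[O:7]=[CH2:8]`, C8 carries two hydrogens and is doubly bonded to O7, which bears nothing further. Sorted by what happens to the bonds, this step stands with steps that start from two molecules, from a public data set, recomputed alike, in which likewise two carbon-oxygen bonds form, a carbon-oxygen bond breaks and a carbon-oxygen double bond becomes a single bond. In the steps of one class the same bonds change and the same ones share an atom; the members have at most 10 non-hydrogen atoms. The oxygen of formaldehyde forms a new bond to the alkene carbon, C2-O7, and its carbon forms a new bond to the oxygen of the other molecule, C8-O4. In the same step C2-O4 breaks and C8-O7 drops to a single bond. At the saddle point C2, O4, C8 and O7 form a ring of four atoms. The product `C=[C:2](C)[O:7][CH2:8][O:4]N(C)C` has C8 as a new methylene link between O7 and O4; C2 now bears O7 in place of O4, and O4 stands between C8 and the nitrogen. Geometries from B3LYP-D3(BJ)/def2-SVP; on them electronic energies in the gas phase, barriers from the separated molecules. -1.2 kcal/mol: by so much this step's barrier moves from M06-2X/def2-TZVP, 59.7 kcal/mol, to ωB97M-V/def2-TZVP, 58.5 kcal/mol. The 102 steps of its class computed alike show -2.1 kcal/mol in the median for that change, eight of ten between -3.4 kcal/mol and -1.1 kcal/mol: this step lies inside that span. What carries over to a next step computed alike is the barrier at M06-2X/def2-TZVP plus the class's median, with an allowance of 1.3 kcal/mol, as an estimate of the barrier at ωB97M-V/def2-TZVP: the sum lay that near in eight of ten or more of the steps counted. Taken as it is, this step's barrier at M06-2X/def2-TZVP misses the one at ωB97M-V/def2-TZVP by 1.2 kcal/mol; once the median is added the distance is 0.9 kcal/mol (the sum: 57.6 kcal/mol): within the allowance. This step is one of the 102 steps counted.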